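Let us start with what stands on the board. In `CC[C:4](=[O:9])/[CH:1]=[C:5](/C)[O:8][C:2](=O)COC` an ethyl group sits on the carbonyl carbon C4, and a methyl group sits on C5. Between them stands C1, with one hydrogen and a double bond to C5. C5 also carries O8, and O8 carries the acyl carbon C2, which holds its own carbonyl oxygen and a methoxymethyl group.

On the other side we draw `CC/[C:4]([O:9][C:2](=O)COC)=[CH:1]/[C:5](C)=[O:8]`. The acyl group now sits on O9, and C5 carries a carbonyl oxygen. Reading across the two drawings, O9-C2 forms and O8-C2 breaks. C4-C1 rises to a double bond, and so does C5-O8. O9-C4 drops to a single bond, and so does C1-C5.

As drawn, from left to right, this step is a 1,5-shift of an acyl group between the two oxygens of an enol ester of a 1,3-dicarbonyl compound.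

That leaves us with some open questions. How high is the saddle point between these two structures? What happens to that number as we pass from one kind of energy to the next? And where does the end of the path lie relative to its start?

We need a convention before we quote anything: the level is ωB97M-V/def2-TZVP//B3LYP-D3(BJ)/def2-SVP in the gas phase and the energies are given in electronic energy, unless something else is named; a barrier is counted from the reactant at its lowest located minimum. On that footing the calculation gives a barrier in electronic energy above the reactant at its lowest located minimum at ωB97M-V/def2-TZVP//B3LYP-D3(BJ)/def2-SVP in the gas phase that comes to 15.6 kcal/mol.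

Now we walk along the kinds of energy, one at a time. The first correction brings us to a barrier in electronic energy with zero-point energy above the reactant at its lowest located minimum at ωB97M-V/def2-TZVP//B3LYP-D3(BJ)/def2-SVP in the gas phase that comes to 15.2 kcal/mol. Next on the board goes a barrier in enthalpy above the reactant at its lowest located minimum at ωB97M-V/def2-TZVP//B3LYP-D3(BJ)/def2-SVP in the gas phase that comes to 14.8 kcal/mol. Going from electronic energy to enthalpy at B3LYP-D3(BJ)/def2-SVP in the gas phase moves the barrier, counted from the reactant at its lowest located minimum, by 0.8 kcal/mol, which counts as about the same.

The free energy of activation is the free energy difference between the transition state and the reactant, the quantity that enters the exponent of a rate expression. In the plain harmonic treatment we write a barrier in free energy (harmonic, 1 atm) above the reactant at its lowest located minimum at ωB97M-V/def2-TZVP//B3LYP-D3(BJ)/def2-SVP in the gas phase that comes to 15.4 kcal/mol. Handling the low modes after Grimme, we have a barrier in free energy (low modes after Grimme, 1 atm) above the reactant at its lowest located minimum at ωB97M-V/def2-TZVP//B3LYP-D3(BJ)/def2-SVP in the gas phase that comes to 15.5 kcal/mol. Going from electronic energy to free energy (low modes after Grimme, 1 atm) at B3LYP-D3(BJ)/def2-SVP in the gas phase moves the barrier, counted from the reactant at its lowest located minimum, by 0.1 kcal/mol, which counts as about the same.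

The standard state is the last item on our list. For the harmonic treatment we now have a barrier in free energy (harmonic, 1 M) above the reactant at its lowest located minimum at ωB97M-V/def2-TZVP//B3LYP-D3(BJ)/def2-SVP in the gas phase that comes to 15.4 kcal/mol. With the Grimme treatment we arrive at a barrier in free energy (low modes after Grimme, 1 M) above the reactant at its lowest located minimum at ωB97M-V/def2-TZVP//B3LYP-D3(BJ)/def2-SVP in the gas phase that comes to 15.5 kcal/mol.

Where does the step lead? We reach a reaction energy of 1.4 kcal/mol in electronic energy between the minima at the two ends of the path at ωB97M-V/def2-TZVP//B3LYP-D3(BJ)/def2-SVP in the gas phase. We also have a reaction energy of 1.7 kcal/mol in electronic energy between the minima at the two ends of the path at B3LYP-D3(BJ)/def2-SVP in the gas phase.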